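Faced with `CCC(=O)c1cc[c:6]([O:4]/[CH:9]=[N:8]/C)nc1>>CCC(=O)c1cc[c:6]([N:8](C)[CH:9]=[O:4])nc1`, the forecaster reasoned that N8 would attack the ring carbon C6 as O4 departed. The step drawn here, read from left to right, is a Chapman rearrangement. The forecaster pictured a substitution at the ring, with the nitrogen lone pair adding to C6 and O4 serving as the leaving group.

What would such a step cost, judged from the structures alone? C6 is bonded to the ring nitrogen, and the propanoyl group stands on the same ring. The forecaster reasoned that the ring nitrogen could accept the negative charge building up on the ring. It argued that the ketone would drain further electron density from the ring. Both features should lower the barrier. The forecaster judged that the nitrogen lone pair would overlap poorly with the ring on its approach to C6, and it reasoned that the step should stay expensive.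

And what shape should the passage have? The forecaster expected one concerted event with bond making and bond breaking at a comparable degree, so it judged the transition state central. It expected C6-N8 to be still long there, and it expected C6-O4 to be already stretched well beyond its normal length. The forecaster concluded with a figure for the barrier and for each of these two lengths.

The first thing to establish is whether a saddle point joins these structures. The calculation locates one with a single imaginary frequency of 525i cm-1. What motion is that? Of the stretching of the two forming and breaking bonds in the imaginary mode, C6-N8 makes up 48%. Of the stretching of the two forming and breaking bonds in the imaginary mode, C6-O4 makes up 52%.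

Next, how long is each bond at that point? The nitrogen side needs a reference, and the product supplies it with C6-N8 at 1.41 Å at the product end of the path. The saddle point itself has C6-N8 at 1.80 Å at the transition state. The forecast of 1.97 Å for C6-N8 is 0.17 Å longer than the calculated value. The oxygen side deserves the same check. Its starting value is C6-O4 at 1.37 Å at the reactant end of the path, and the optimised structure has C6-O4 at 1.66 Å at the transition state. On that bond, the forecast of 1.86 Å for C6-O4 is 0.20 Å longer than the calculated value.

Distances alone leave the question of shape open, so another measure is needed. Charges are IAO charges and bond orders are Wiberg bond orders in the IAO basis, at B3LYP-D3(BJ)/def2-SVP. The saddle point carries C6-N8 with a bond order of 0.52 at the transition state and C6-O4 with a bond order of 0.59. C6-N8 has covered 47% of the way to its product bond order. C6-O4 has covered 40% of the way to its product bond order. Around C9 the computed structure has O4-C9 with a bond order of 1.29 and C9-N8 with a bond order of 1.61. Can one figure describe the pair of changing bonds? The two forming and breaking bonds have made 44% of their change in bond order on average, alongside a synchronicity of 0.92 at the transition state. The blind forecast that the transition state would be central holds: this is a central transition state.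

What of the charges on C6, O4 and N8? The reactant end has C6 with a charge of 0.34 e at the reactant end of the path, O4 with a charge of -0.31 e and N8 with a charge of -0.30 e. The transition state has C6 with a charge of 0.36 e at the transition state, O4 with a charge of -0.37 e and N8 with a charge of -0.21 e.

Only the energy remains to be asked about. The level is B3LYP-D3(BJ)/def2-TZVP//B3LYP-D3(BJ)/def2-SVP in the gas phase, the energies are given in free energy (low modes after Grimme, 1 atm) and a barrier is counted from the minimum at the reactant end of the path, unless something else is named. The overall balance of the step is a reaction energy that comes to -20.9 kcal/mol between the minima at the two ends of the path, in free energy (low modes after Grimme, 1 atm) at B3LYP-D3(BJ)/def2-TZVP//B3LYP-D3(BJ)/def2-SVP in the gas phase. The height of the passage is a barrier of 35.4 kcal/mol above the minimum at the reactant end of the path, in free energy (low modes after Grimme, 1 atm) at B3LYP-D3(BJ)/def2-TZVP//B3LYP-D3(BJ)/def2-SVP in the gas phase. The blind forecast of 33.0 kcal/mol for the barrier in free energy (low modes after Grimme, 1 atm) above the minimum at the reactant end of the path at B3LYP-D3(BJ)/def2-TZVP//B3LYP-D3(BJ)/def2-SVP in the gas phase lies 2.4 kcal/mol under the calculated value.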